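The reaction is `C[C:6]#[N:8].CC(N)[CH:5]=[CH2:3]>>C/[CH:6]=[N:8]/[H].CC(N)[C:5]#[CH:3]`. In `C[C:6]#[N:8]` the cyano carbon C6 carries a methyl group and is triply bonded to N8, which bears no further substituent. In `CC(N)[CH:5]=[CH2:3]` the vinyl group consists of C5 and the terminal carbon C3. C5 carries H5 and is attached to a saturated carbon that bears a methyl group and an amino group, while C3 carries H3 and a further hydrogen that stays where it is. The amino nitrogen is thus one saturated carbon away from the reacting atoms.

Two hydrogen atoms change partner. C5-H5 breaks and C3-H3 breaks on the side of the vinyl group. C6-H5 forms and N8-H3 forms on the side of the cyano group. As drawn, C5 and C3 end as the two carbons of a terminal alkyne in `[CH:3]#[C:5]C(C)N`, and C6 and N8 end as the two atoms of an imine in `[H]/[N:8]=[CH:6]/C`. At the transition state the reacting atoms form a ring of six atoms: C5, H5, C6, N8, H3 and C3.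

What would one expect from the structures alone? The forecaster reasoned that turning the vinyl group into an alkyne should cost more than the reduction of the cyano group gives back. The forecaster thought that neither the amino-bearing substituent nor the methyl group on C6 would help. It reasoned that the step should therefore be strongly endothermic, and that the transition state should lie late. The barrier was expected to exceed the reaction energy, since the forecaster assumed that a cyclic transfer of this kind would carry a cost of its own. On the sequence, the forecaster argued that N8 should be the more electronegative and basic acceptor and that C3-H3 should be the more acidic donor. It reasoned that H3 would move to N8 like a proton and that N8-H3 would change before C6-H5. The forecaster judged that H5 would travel more like a hydride between two carbons. The difference was expected to stay small enough that the path would run in one stage through one transition state.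

Two conventions apply to everything that follows: the level is B3LYP-D3(BJ)/def2-SVP in the gas phase and the energies are given in electronic energy, unless something else is named; a barrier is counted from the complex of the two partners, and the bond orders are of Wiberg's kind, in the IAO basis.

The path is followed from the reactant end, and the four bonds to H5 and H3 are the ones to watch. At the start, 1% into the stretch of the path in which the bonds change, the electronic energy at B3LYP-D3(BJ)/def2-SVP in the gas phase stands at 20.7 kcal/mol above the complex of the two partners; C6-H5 is 1.84 Å long (bond order 0.05), N8-H3 is 1.95 Å long (0.04), C5-H5 is 1.09 Å long (0.89), C3-H3 is 1.10 Å long (0.90).

The next place to look is the middle of the stretch, where each hydrogen stands between its old carbon and its new atom. There, 50% into that stretch the energy stands at 56.3 kcal/mol; C6-H5 is 1.44 Å long (bond order 0.31), N8-H3 is 1.45 Å long (0.27), C5-H5 is 1.27 Å long (0.61), C3-H3 is 1.22 Å long (0.65).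

Where does the top of the path lie? The transition state comes at 60% of the stretch of the path in which the bonds change. On this question of position, the blind forecast that the transition state would be late holds: judged by how far the bond changes have come, the transition state is late.

Do the two new bonds change one after the other? As to the sequence, the forecast that N8-H3 would change before C6-H5 along the path does not hold: along the path N8-H3 and C6-H5 change together. Along the path C5-H5 and C3-H3 change together. The blind forecast that the path would run in one stage holds: the path has a single stage.

How high is the top? The path's own level yields a barrier of 64.7 kcal/mol in electronic energy above the complex of the two partners at B3LYP-D3(BJ)/def2-SVP in the gas phase. A single-point energy on the same geometry gives a barrier of 71.6 kcal/mol in electronic energy above the complex of the two partners at ωB97M-V/def2-TZVP//B3LYP-D3(BJ)/def2-SVP in the gas phase. For the height, the blind forecast of 75.0 kcal/mol for the barrier in electronic energy above the complex of the two partners at B3LYP-D3(BJ)/def2-SVP in the gas phase came out 10.3 kcal/mol too high.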